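Notes to self on what "the barrier" means for one saddle point. Start with the drawn structures. The diene `[CH2:5]=[CH:1][C:6](=[CH2:8])F` carries fluorine on C6, an inner carbon; its ends C5 and C8 are plain methylene groups. The other partner `[CH2:9]=[CH:7]C(=O)N(C)C` has the dimethylamide group on C7, and C9 is an unsubstituted methylene end. C5-C9 forms and C8-C7 forms, so a ring of six atoms closes. C1-C6 rises to a double bond that keeps the fluorine. C5-C1, C6-C8 and C9-C7 each drop to a single bond. The transition state is the exo one, with the amide carbonyl s-cis to the reacting C9-C7 double bond.

The forecaster reasoned that the amide nitrogen feeds back into the carbonyl and should weaken its pull on the alkene. It thought that fluorine would perturb the diene only mildly and would not steer toward this orientation, so it expected a penalty on the barrier. For the reaction energy, the forecaster argued that trading two pi bonds for two sigma bonds should release plenty of energy, and it expected the substituents to change this hardly at all.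

Convention before any energy: unless something else is named, an energy here is an electronic energy at ωB97M-V/def2-TZVP on geometries from B3LYP-D3(BJ)/def2-SVP in the gas phase, and a barrier is counted from the separated molecules. For the saddle point the calculation gives a 17.2 kcal/mol barrier in electronic energy above the separated molecules at ωB97M-V/def2-TZVP//B3LYP-D3(BJ)/def2-SVP in the gas phase. On the barrier: the blind forecast of 22.0 kcal/mol for the barrier in electronic energy above the separated molecules at ωB97M-V/def2-TZVP//B3LYP-D3(BJ)/def2-SVP in the gas phase came out 4.8 kcal/mol too high. For the whole step the calculation gives a reaction energy of -48.1 kcal/mol in electronic energy between the separate, relaxed molecules of the two sides at ωB97M-V/def2-TZVP//B3LYP-D3(BJ)/def2-SVP in the gas phase. On the reaction energy: the blind forecast of -40.0 kcal/mol for the reaction energy in electronic energy between the separate, relaxed molecules of the two sides at ωB97M-V/def2-TZVP//B3LYP-D3(BJ)/def2-SVP in the gas phase came out 8.1 kcal/mol too high.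

Now the starting point of the count. The two partners can form a complex, and from that zero the calculation gives a 20.9 kcal/mol barrier in electronic energy above the complex of the two partners at ωB97M-V/def2-TZVP//B3LYP-D3(BJ)/def2-SVP in the gas phase. At the level of the geometry itself, counted from the complex of the two partners the barrier in electronic energy at B3LYP-D3(BJ)/def2-SVP in the gas phase is 5.0 kcal/mol higher than counted from the separated molecules. The depth of the complex is no sharp number here: in a double-zeta basis close partners borrow each other's basis functions, and that lowers both the complex and the transition state by a few kcal/mol against the separated molecules.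

Next the level of theory, geometry held fixed: on this one geometry the barrier in electronic energy above the separated molecules in the gas phase comes to 10.7 kcal/mol at B3LYP-D3(BJ)/def2-SVP, 14.1 kcal/mol at B3LYP-D3(BJ)/def2-TZVP, 16.0 kcal/mol at M06-2X/def2-TZVP, 17.4 kcal/mol at ωB97X-D/def2-TZVP and 17.2 kcal/mol at ωB97M-V/def2-TZVP. Against the geometry's own level, going from B3LYP-D3(BJ)/def2-SVP to B3LYP-D3(BJ)/def2-TZVP//B3LYP-D3(BJ)/def2-SVP, in electronic energy in the gas phase, raises the barrier by 3.5 kcal/mol. With another functional, going from B3LYP-D3(BJ)/def2-SVP to M06-2X/def2-TZVP//B3LYP-D3(BJ)/def2-SVP, in electronic energy in the gas phase, raises the barrier by 5.4 kcal/mol. With a third, going from B3LYP-D3(BJ)/def2-SVP to ωB97X-D/def2-TZVP//B3LYP-D3(BJ)/def2-SVP, in electronic energy in the gas phase, raises the barrier by 6.7 kcal/mol.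

The medium comes at the end of these notes. According to the calculation, going from the gas phase to a conductor-like polarizable continuum model of toluene at B3LYP-D3(BJ)/def2-SVP, in electronic energy, moves the barrier by 0.9 kcal/mol, which counts as about the same. For the other continuum, going from the gas phase to a conductor-like polarizable continuum model of acetonitrile at B3LYP-D3(BJ)/def2-SVP, in electronic energy, raises the barrier by 1.7 kcal/mol.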